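On seeing the two molecules, the forecaster thought of a closed loop of four atoms in which everything would happen in one motion. The drawn structures say what has to change. In `C[C:6](=O)[OH:1].N[CH:2](N)O>>C[C:6](=O)[C:2](N)(N)O.[OH2:1]` the carbon C2 carries two amino groups, a hydroxyl group and the hydrogen H2, and the carbon C6 carries a methyl group, a carbonyl oxygen and the hydroxyl oxygen O1. C2-C6 forms and H2-O1 forms. C2-H2 breaks and C6-O1 breaks. Water leaves, and the rest is joined into one molecule. To fix the names, partner A is `N[CH:2](N)O`, which bears C2 and H2, and partner B is `C[C:6](=O)[OH:1]`, which bears O1 and C6.

How high would the climb be? The forecaster reasoned that the small ring would force poor overlap for the shift of the hydrogen and for the approach of carbon to carbon alike. It reasoned that the three heteroatom groups on C2 would help the hydrogen to move toward oxygen, and that the arriving hydrogen would make O1 a better leaving group. The forecaster judged the acid to be a poor electrophile at its carbonyl carbon, and it thought the pull from the product side would be weak. A barrier of the kind met in uncatalysed four-centre condensations was expected.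

What would the saddle point look like? The forecaster pictured H2 somewhere midway between its two heavy neighbours, and it expected C2-H2 to be clearly stretched. The bond C6-O1 was expected to be lengthened beyond an ordinary single bond, yet the forecaster thought it would still hold on in part. The forecaster reasoned that bond making and bond breaking would be comparably advanced, so it expected a central transition state.

Now to the calculation, beginning with the geometry of the ring of four atoms. The bond to hydrogen starts from a C2-H2 distance of 1.11 Å at the reactant end of the path, and the optimised saddle point has a C2-H2 distance of 1.50 Å at the transition state. On this length, the forecast of 1.40 Å for C2-H2 is 0.10 Å shorter than the calculated value and counts as a hit.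

Where has the hydrogen got to on the other side? The same structure shows an H2-O1 distance of 1.22 Å. The motion across the saddle is marked by a single imaginary frequency of 1641i cm-1; of the stretching of the four forming and breaking bonds in the imaginary mode, C2-H2 makes up 52%, and of the stretching of the four forming and breaking bonds in the imaginary mode, H2-O1 makes up 47%.

Next comes the bond to the leaving oxygen. In the acid it begins with a C6-O1 distance of 1.34 Å at the reactant end of the path, and the computed saddle point has a C6-O1 distance of 1.76 Å at the transition state. The forecast of 1.85 Å for C6-O1 is 0.09 Å longer than the calculated value and counts as a hit.

The carbon-carbon contact remains to be placed. The calculation finds a C2-C6 distance of 2.16 Å, against a C2-C6 distance of 1.56 Å at the product end of the path.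

What does the climb cost? A word on conventions: energies are given in electronic energy at ωB97M-V/def2-TZVP//B3LYP-D3(BJ)/def2-SVP in the gas phase, unless something else is named, and a barrier is counted from the complex of the two partners. The path leads over an 85.3 kcal/mol barrier in electronic energy above the complex of the two partners at ωB97M-V/def2-TZVP//B3LYP-D3(BJ)/def2-SVP in the gas phase. For this energy, the blind forecast of 55.0 kcal/mol for the barrier in electronic energy above the complex of the two partners at ωB97M-V/def2-TZVP//B3LYP-D3(BJ)/def2-SVP in the gas phase lies 30.3 kcal/mol under the calculated value. Across the whole step the computed path has a reaction energy in electronic energy between the minima at the two ends of the path at ωB97M-V/def2-TZVP//B3LYP-D3(BJ)/def2-SVP in the gas phase that comes to 9.3 kcal/mol.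

How far have the four bonds come at the top? Here the bond orders are of Wiberg's kind, in the IAO basis and the charges are IAO charges, at B3LYP-D3(BJ)/def2-SVP. C2-H2 has covered 68% of the way to its product bond order at the transition state, and C6-O1 has covered 57% of the way to its product bond order. H2-O1 has covered 50% of the way to its product bond order, and C2-C6 has covered 34% of the way to its product bond order. By these bond orders, bond breaking runs ahead of bond making, whereas the forecaster had expected the two to be comparably advanced. Over the set, on average the four forming and breaking bonds stand at 52% of their change in bond order. Concerning the place of the saddle point on the path, the blind forecast that the transition state would be central holds: the saddle point is central.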